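Which groups sit at the reacting atoms of `[N-:7]=[N+:2]=[O:9].C[C:4](C)=[CH:5]OC(F)(F)F>>C[C:4]1(C)[O:9][N:2]=[N:7][C@@H:5]1OC(F)(F)F`?

In the alkene `C[C:4](C)=[CH:5]OC(F)(F)F`, C4 and C5 are the two ends of the double bond. C4 carries two methyl groups. C5 carries one hydrogen and an oxygen that bears a trifluoromethyl group. In `[N-:7]=[N+:2]=[O:9]`, the three atoms form a chain with N2 in the middle, and the end atoms, N7 and O9, carry no further group. N2 has a formal positive charge and N7 a formal negative charge.

The step drawn here, read from left to right, is a 1,3-dipolar cycloaddition of nitrous oxide to an alkene.

Which bonds change between these atoms? Two bonds form, and the new bonds are O9-C4 and N7-C5. O9-N2 drops to a single bond, and C4-C5 drops to a single bond as well.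

What is new in the product `C[C:4]1(C)[O:9][N:2]=[N:7][C@@H:5]1OC(F)(F)F`? It has a ring of five atoms: C4, O9, N2, N7 and C5. C4 now bears O9 beside its two methyl groups, and C5 bears N7 beside its hydrogen and its trifluoromethoxy group. The formal charges on N2 and N7 are gone.

In this class two molecules meet at the saddle point; its barriers here are measured from the separated molecules, at B3LYP-D3(BJ)/def2-SVP, gas phase, on that level's own geometries and harmonic frequencies.

A barrier with zero-point energy is the electronic barrier plus the change in the energy that vibrations retain at absolute zero.

A barrier of 26.9 kcal/mol with zero-point energy stands beside this step's electronic barrier of 26.2 kcal/mol: the correction is +0.7 kcal/mol.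

284 steps counted for the class: a median correction of +1.0 kcal/mol, four in five between +0.7 kcal/mol and +1.2 kcal/mol; this step's correction lies at the lower end of that range.

For a further step of the class: its electronic barrier plus 1.0 kcal/mol, margin 0.3 kcal/mol: enough in at least four of five counted steps.

26.2 kcal/mol plus 1.0 kcal/mol makes 27.2 kcal/mol; computed: 26.9 kcal/mol; the gap, 0.3 kcal/mol, lies inside the margin.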